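What does this ring turn into, and how high is the barrier on the way there?

Start with the groups on the ring of `COC(=O)[C:6]1=[C:10](c2ccc(C#N)cc2)[O:7][C:3](=[O:9])[C:4]1=[O:8]`. The ring has five members: C6, C10, O7, C3 and C4. C6 carries the methyl ester group. C10 carries a phenyl ring with a cyano group para to C10, and C6 and C10 are joined by the one carbon-carbon double bond of the ring. O7 links C10 to C3. C3 is a carbonyl carbon: it holds O9 and its two ring neighbours, and no substituent of any kind. C4, next door, is a second carbonyl carbon, holding O8, and it closes the ring back to C6. So the two carbonyl groups stand side by side, with C3 between O7 and C4.

Now the reaction as drawn: `COC(=O)[C:6]1=[C:10](c2ccc(C#N)cc2)[O:7][C:3](=[O:9])[C:4]1=[O:8]>>COC(=O)[C:6]([C:10](c1ccc(C#N)cc1)=[O:7])=[C:4]=[O:8].[C-:3]#[O+:9]`. Read it atom by atom. C3 and O9 leave as carbon monoxide. Only two bonds tie C3 to the rest of the ring, O7-C3 and C3-C4, and both break. C3-O9 becomes the triple bond of the departing molecule. O7 stays on C10, and O7-C10 rises to a double bond, so C10 is a ketone carbon on the product side. C6-C10 drops to a single bond. C4-C6 rises to a double bond, and with O8 still on C4, the atoms C6, C4 and O8 make up a ketene unit. The ring is gone: the product is an open chain in which C6 holds the ester group, the ketene carbon C4 and the carbonyl carbon C10. All these changes belong to the same step, and that brings us to your second question, the height of its barrier.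

No structure was relaxed in a solvent: each number there rests on single points at the gas-phase geometries and is set against the gas phase; energies are electronic, at B3LYP-D3(BJ)/def2-SVP, the barrier counted from the minimum at the reactant end of the path; 0.5 kcal/mol or less counts as about the same. For this loss of carbon monoxide from the ring, the calculation gives a barrier of 29.9 kcal/mol in the gas phase. Acetonitrile raises the barrier by 1.4 kcal/mol in the conductor-like model and raises it by 2.5 kcal/mol in SMD. Toluene raises the barrier by 0.7 kcal/mol in the conductor-like model and raises it by 1.8 kcal/mol in SMD. Acetonitrile leaves the barrier 0.7 kcal/mol above where toluene leaves it, both in the conductor-like model. The charges are IAO charges. The labelled atoms are, as drawn, the five ring atoms C3, C4, C6, C10 and O7 along with the carbonyl oxygens O8 and O9; at them O7-C3 and C3-C4 break, while O7-C10, C3-O9, C4-C6 and C6-C10 change their order, and C4-O8, drawn double on both sides, changes only in its computed order. The labelled atoms bear about as much charge, whatever its sign, at the transition state as at the reactant end of the path. In every 100 steps computed alike whose labelled atoms bear about as much charge, signs aside, at the transition state, acetonitrile in the conductor-like model lowers the barrier in 46, raises it in 18 and leaves it about the same in 36: this step belongs to the 18 with the higher barrier; in SMD acetonitrile raises this step's barrier.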